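The forecaster could see the drawn structures and the bonds that change, and it could see no number of the calculation. The step as drawn is `C[Se@:4](=[O:5])[C:1]1(C2CC2)CC[CH2:2]1>>C[Se:4][OH:5].C1CC1[C:1]1=[CH:2]CC1`. The step drawn here, read from left to right, is a selenoxide syn elimination. The reactant is built on a four-membered carbon ring. One ring carbon, C1, carries a cyclopropyl group and Se4, and Se4 bears a methyl group and O5. The neighbouring ring carbon C2 holds H2. In the drawing, H2-O5 forms, H2-C2 and C1-Se4 break, C2-C1 rises to a double bond, and Se4-O5 drops to a single bond. O5 stays on Se4, and the carbon ring stays closed.

The forecaster reasoned that O5 would act as an internal base on H2. It reasoned that all three changes would pass through one cyclic transition state with no intermediate on the way. It argued that the barrier would depend on how well that ring could align and on how strong the lost bonds were. The forecaster judged that a selenium bond to a fully substituted carbon should be weak. It thought that the cyclopropyl group should stabilise the incipient double bond, and it concluded that both features would lower the barrier. Against that, the forecaster argued that a double bond created inside the carbon ring would add a cost to the product and some of that cost to the transition state. The forecaster thought that the ring would also restrict the freedom needed for the syn arrangement. From this balance the forecaster inferred a value for the barrier. For the geometry, the forecaster pictured the carbon-selenium bond as stretched noticeably but still unbroken. It expected the hydrogen to stand partway over to the oxygen, with a forming bond to match. The forecaster reasoned that bond breaking and bond forming would be balanced, and it concluded that the transition state would be central.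

How high is the climb? Unless something else is named, barriers are counted from the reactant at its lowest located minimum and given in electronic energy, in the gas phase, at ωB97M-V/def2-TZVP//B3LYP-D3(BJ)/def2-SVP. For this step the calculation gives a barrier of 28.7 kcal/mol at ωB97M-V/def2-TZVP//B3LYP-D3(BJ)/def2-SVP in the gas phase, in electronic energy, above the reactant at its lowest located minimum. The blind forecast of 21.0 kcal/mol for the barrier in electronic energy above the reactant at its lowest located minimum at ωB97M-V/def2-TZVP//B3LYP-D3(BJ)/def2-SVP in the gas phase came out 7.7 kcal/mol too low. Set beside that climb stands a reaction energy of 7.2 kcal/mol at ωB97M-V/def2-TZVP//B3LYP-D3(BJ)/def2-SVP in the gas phase, in electronic energy, between the separate, relaxed molecules of the two sides.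

The saddle point has a single imaginary frequency of 913i cm-1. Of the stretching of the three forming and breaking bonds in the imaginary mode, H2-O5 makes up 55%, while of the stretching of the three forming and breaking bonds in the imaginary mode, H2-C2 makes up 44%, and of the stretching of the three forming and breaking bonds in the imaginary mode, C1-Se4 makes up 0%.

Where does the hydrogen stand in the optimised structure? Its bond to carbon starts from H2-C2 measuring 1.10 Å at the reactant end of the path and reaches H2-C2 measuring 1.30 Å at the transition state. The oxygen side ends at H2-O5 measuring 0.98 Å at the product end of the path, and the saddle point shows H2-O5 measuring 1.31 Å at the transition state. The forecast of 1.30 Å for H2-O5 came out 0.01 Å too short, which counts as a hit. The bond to selenium runs from C1-Se4 measuring 2.04 Å at the reactant end of the path to C1-Se4 measuring 2.61 Å at the transition state. The forecast of 2.40 Å for C1-Se4 came out 0.21 Å too short. Around the ring bond between the two carbons, the saddle point has an angle H2-C2-C1-Se4 of 4° at the transition state.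

Charges and bond orders carry the account further. By bond order is meant the Wiberg bond order in the IAO basis, by charge the IAO charge, at B3LYP-D3(BJ)/def2-SVP. The selenium atom has a charge of 1.06 e on Se4 at the reactant end of the path and then a charge of 0.64 e on Se4 at the transition state. The oxygen atom shows a charge of -0.88 e on O5 at the reactant end of the path and then a charge of -0.72 e on O5 at the transition state. The transferring hydrogen has a charge of 0.14 e on H2 at the reactant end of the path and then a charge of 0.23 e on H2 at the transition state. The ring carbon bearing the cyclopropyl group has a charge of -0.10 e on C1 at the reactant end of the path and then a charge of 0.05 e on C1 at the transition state.

How far have the bonds come at the saddle point? The calculation has a bond order of 0.38 for H2-O5, a bond order of 0.52 for H2-C2 and a bond order of 0.36 for C1-Se4. Alongside these stands a bond order of 1.28 for C2-C1. H2-O5 has covered 45% of the way to its product bond order, H2-C2 has covered 46% of the way to its product bond order, and C1-Se4 has covered 54% of the way to its product bond order. On average the three forming and breaking bonds stand at 48% of their change in bond order, with a synchronicity of 0.94 at the transition state. Along the path the bonds change in one stage, and along the path H2-C2 and H2-O5 change together. At the transition state, H2-C2 and H2-O5 are about equally far along. As to the place of the saddle point on the path, the blind forecast that the transition state would be central holds: the saddle point is central.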